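`C=C([C:3](N)=[O:4])[CH:1](O)[OH:6]`

Six atoms, C1, H1, C3, O4, H6 and O6, make up the ring of reacting atoms at the saddle point of the step `C=C([C:3](N)=[O:4])[CH:1](O)[OH:6]>>C=C([CH:3](N)[OH:4])[C:1](O)=[O:6]`. A carbon-hydrogen bond forms, a hydrogen-oxygen bond forms, a carbon-hydrogen bond breaks, a hydrogen-oxygen bond breaks, a carbon-oxygen single bond becomes a double bond and a carbon-oxygen double bond becomes a single bond: this pattern the step shares with the other members of its class, steps that start from one molecule, all from two public data sets, all recomputed at one level. For the class it counts which bonds change and which of them share an atom, nothing else in the molecule; no member has more than 10 non-hydrogen atoms. The reactant, `C=C([C:3](N)=[O:4])[CH:1](O)[OH:6]`, has a terminal methylene group double-bonded to a central alkene carbon, and that central carbon carries the two reacting carbons, C1 and C3. C1 and C3 are not bonded to each other: the central carbon stands between them. C3 is the carbonyl carbon of a primary amide: it bears an amino group and is double-bonded to O4. C1 is the carbon of a geminal diol: it bears H1 and two hydroxy groups, one of which holds O6 and H6. C1-H1 breaks and C3-H1 forms. O6-H6 breaks and O4-H6 forms. In the same step, C1-O6 rises to a double bond and C3-O4 drops to a single bond. The product, `C=C([C:1](=[O:6])O)[CH:3](N)[OH:4]`, holds two new groups on the central carbon: C1 is now the carbon of a carboxylic acid, with one hydroxy group and a double bond to O6, and C3 is now a hemiaminal carbon, bearing the former H1, the amino group and a hydroxy group made of O4 and the former H6. The two barriers are taken from the minimum at the reactant end of the path; one level serves throughout, B3LYP-D3(BJ)/def2-SVP, for geometries and harmonic frequencies too; free energies are for an ideal gas at 1 atm, 298.15 K; in this class one molecule passes through the saddle point. Zero-point energy, thermal enthalpy and entropy all change on the way up; the first two changes, and minus the temperature times the third, make the electronic barrier a free energy of activation. The electronic barrier of this step, 56.8 kcal/mol, becomes 53.2 kcal/mol in free energy: the correction amounts to -3.6 kcal/mol. Over 76 counted steps of the class: a median correction of -3.2 kcal/mol, -4.3 kcal/mol to -2.5 kcal/mol for four in five; this step's correction lies inside that range. To estimate a further step of this class, take 3.2 kcal/mol off its electronic barrier and expect to be within 1.1 kcal/mol, as for at least four in five counted steps. Tried on this step: 56.8 kcal/mol with 3.2 kcal/mol taken off comes to 53.6 kcal/mol; the calculation gives 53.2 kcal/mol: 0.4 kcal/mol off, inside the margin.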